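`C[Si:6](C)(C)[CH2:3][C:2](C1CC1)=[O:1]>>C[Si:6](C)(C)[O:1][C:2](C1CC1)=[CH2:3]`

`COC(=O)C[C:2](=[O:1])[CH2:3][Si:6](C)(C)C>>COC(=O)C[C:2]([O:1][Si:6](C)(C)C)=[CH2:3]`

The two reactions drawn here belong to one class: read from left to right, each is a 1,3-shift of a silyl group from carbon to oxygen.

Both reactions share one reacting unit. A silicon atom, Si6, bearing three methyl groups, is bonded to the methylene carbon C3, and C3 is bonded to the carbonyl carbon C2, which carries the oxygen O1 through a double bond. Each reactant is a ketone. In both reactions the Si6-O1 bond forms and the Si6-C3 bond breaks in the same step; C2-O1 drops to a single bond, and C3-C2 rises to a double bond. The one group that is changed is the remaining substituent on C2. It therefore sits directly on a reacting atom, one that keeps both its neighbours O1 and C3 and neither gains nor loses a bonded partner. The cyclopropyl member carries a three-membered carbon ring as this group. The (methoxycarbonyl)methyl member carries a methylene carbon that bears a methyl ester group, and the ester carbon stands one atom further off from C2. Each product is a silyl enol ether: C3 is the terminal methylene of a carbon-carbon double bond to C2, O1 links C2 to Si6, and the varied group remains on C2.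

The geometries come from the gas phase for both media; a gap is called only where it is larger than 1.0 kcal/mol; all barriers here are electronic energies from one level, B3LYP-D3(BJ)/def2-SVP; either member's barrier starts from the reactant at its lowest located minimum. In the gas phase, the cyclopropyl member has a barrier of 34.1 kcal/mol and the (methoxycarbonyl)methyl member one of 36.6 kcal/mol: the cyclopropyl member has the lower barrier, by 2.5 kcal/mol. In a conductor-like polarizable continuum model of toluene the calculation gives 35.1 kcal/mol for the cyclopropyl member and 36.9 kcal/mol for the (methoxycarbonyl)methyl member; between the two lies a gap of 1.8 kcal/mol, the cyclopropyl member being the lower. The barriers move by +1.0 kcal/mol for the cyclopropyl member and by +0.3 kcal/mol for the (methoxycarbonyl)methyl member between the gas phase and the conductor-like model of toluene; the gap between the two, counted as the (methoxycarbonyl)methyl member's barrier less the cyclopropyl member's, changes from +2.5 kcal/mol to +1.8 kcal/mol, by 0.7 kcal/mol. For the 150 pairs counted in this class, which 150 reactions make up, the sizes of the moves have these medians: 0.4 kcal/mol for a barrier, 0.3 kcal/mol for a gap; for eight of ten gaps the move is 0.6 kcal/mol or less; where the gap is called in the gas phase, in 98 pairs, the order holds in the conductor-like model of toluene in 92, turns in none and is too close to call in 6; the class's count takes in this pair too. Turning to a further pair of the class, the gap in the gas phase carries over to the conductor-like model of toluene as it is, within 0.6 kcal/mol in eight cases of ten; a single barrier moves further, though by less than twice as much: 0.4 kcal/mol in the median against 0.3 kcal/mol; these numbers leave aside how near the continuum model comes to the truth. With 0.7 kcal/mol, the move of this pair's gap lies beyond the allowance of 0.6 kcal/mol; the cyclopropyl member has the lower barrier in the gas phase and in the conductor-like model of toluene alike: the order holds.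

How often such an estimate holds was counted on some computed cases of the class; for further cases it may hold less often.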